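Bonds to make and break in `[CH:6]#[N+:8][S-:4].c1ccc([C:1]2=[CH:7]CCC2)nc1>>c1ccc([C@@:1]23CCC[C@@H:7]2[CH:6]=[N:8][S:4]3)nc1`: C6-C7 and S4-C1 form, nothing breaks outright, C6-N8 drops to a double bond and C7-C1 drops to a single bond.

Start with the small partner, `[CH:6]#[N+:8][S-:4]`: a three-atom chain with C6 at one end, N8 in the middle and S4 at the other end. C6 carries one hydrogen and a triple bond to N8. N8 is drawn with a formal plus charge and S4 with a formal minus charge.

The other partner, `[CH:7]1=[C:1](c2ccccn2)CCC1`, is a five-membered carbon ring with one double bond, and a pyridine ring is attached at one end of that double bond. That double bond is C7-C1. C1 carries the pyridine ring, joined through the carbon next to the pyridine nitrogen, and C7 carries one hydrogen. Three methylene groups close the loop from C7 back to C1.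

Which end goes where? In the drawn product the two ends of the chain bridge the double bond: C6 attaches at C7, the carbon with the hydrogen, and S4 attaches at C1, the carbon with the pyridine ring. N8 takes no new partner, and the nitrogen-sulfur bond is single on both sides as drawn.

The product, `[CH:6]1=[N:8][S:4][C@:1]2(c3ccccn3)CCC[C@H:7]12`, has neither formal charge left. It is two five-membered rings sharing one bond, with a pyridine ring as substituent. The shared bond is C7-C1, and the new ring runs C1, S4, N8, C6, C7. C1 now has four single bonds: to S4, to C7, to the pyridine ring and to a ring methylene. C7 holds its hydrogen, C6, C1 and a ring methylene. C6 holds its hydrogen, with a double bond to N8. C1 and C7 are both stereocentres in the product, and the drawing fixes both.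

How high is the climb to C6-C7 and S4-C1?

Energies are electronic, at B3LYP-D3(BJ)/def2-SVP; the barrier is counted from the complex of the two partners; each number in a solvent rests on single points at the gas-phase geometries and is set against the gas phase; 0.5 kcal/mol or less counts as about the same.

The calculation gives this step a barrier of 13.5 kcal/mol in the gas phase.

The conductor-like model lowers the barrier by 1.0 kcal/mol in acetonitrile and lowers it by 0.5 kcal/mol in toluene: the second counts as about the same as in the gas phase.

SMD lowers the barrier by 1.3 kcal/mol in acetonitrile and raises it by 0.2 kcal/mol in toluene: the second counts as about the same as in the gas phase.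

For toluene SMD leaves the barrier 0.7 kcal/mol above the conductor-like model's, the larger of the two gaps between the models.

By charge is meant the IAO charge.

The labelled atoms are C6, N8 and S4 of the three-atom chain and C1 and C7 of the ring double bond: C6-C7 and S4-C1 form, C6-N8 drops to a double bond and C7-C1 drops to a single bond.

At the transition state the labelled atoms bear about as much charge, signs aside, as at the reactant end of the path.

In every 100 steps computed alike whose labelled atoms bear about as much charge, signs aside, at the transition state, acetonitrile in the conductor-like model lowers the barrier in 46, raises it in 18 and leaves it about the same in 36: this step belongs to the 46 with the lower barrier; in SMD acetonitrile lowers this step's barrier.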